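Take the molecule as drawn, `C[C:5](=[O:7])[O:3]N[CH:6]=[O:1]`. An acetyl group sits on an oxygen, that oxygen sits on a nitrogen, and the nitrogen carries a formyl group. C5 is the acetyl carbonyl carbon, with a methyl group on it. C6 is the formyl carbon. Two routes leave this one starting structure, and each of them closes a ring.

Path 1 is `C[C:5](ON[CH:6]=O)=[O:7]>>C[CH:5]1ON[C:6](=O)[O:7]1`. The hydrogen H6 leaves C6 and moves to C5, and the acetyl carbonyl oxygen O7 bonds to C6. So C5-H6 and C6-O7 form, C6-H6 breaks, and C5-O7 drops to a single bond. The product is `CC1ONC(=O)O1`, with a five-membered ring.

Path 2 is `C[C:5](=O)[O:3]N[CH:6]=[O:1]>>C[C:5](=O)[O:1][CH:6]1N[O:3]1`. On this path O3 is the oxygen between C5 and the nitrogen, and O1 is the formyl oxygen. C5-O1 and C6-O3 form, C5-O3 breaks, and C6-O1 drops to a single bond. The acetyl group ends up on O1. The product is `C[C:5](=O)[O:1][CH:6]1N[O:3]1`, with a three-membered ring of C6, the nitrogen and O3. At the transition state of each path the reacting atoms form a ring of four atoms.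

A chemist looking only at these drawings has something to go on. The forecaster reasoned that path 1 would be a hydride transfer. It thought that the formyl hydrogen would be poor at leaving C6 as a hydride. It thought that C5 would be a weak acceptor for H6. The forecaster pictured a cramped arrangement for H6 on its way between the two carbons. The forecaster pictured path 2 as a polar acyl shift with the nitrogen lone pair pushing O1 onto C5. It judged that this geometry would be reachable. The forecaster expected that path 2 would have the lower barrier and guessed a figure for the gap.

Barriers are counted from the minimum at the reactant end of the path; unless something else is named they are given in electronic energy, in the gas phase, at ωB97M-V/def2-TZVP//B3LYP-D3(BJ)/def2-SVP. The blind forecast that path 2 would have the lower barrier holds: the barrier in electronic energy above the minimum at the reactant end of the path at ωB97M-V/def2-TZVP//B3LYP-D3(BJ)/def2-SVP in the gas phase on path 2, 63.0 kcal/mol, is lower than that on path 1, 76.8 kcal/mol. On the size of the gap, the blind forecast of 10.0 kcal/mol for the gap by which path 2 would lie below the other, both barriers taken in electronic energy above the minimum at the reactant end of the path at ωB97M-V/def2-TZVP//B3LYP-D3(BJ)/def2-SVP in the gas phase, came out 3.8 kcal/mol too small.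

Now to the structures at the top of each path, starting with path 1 and the bonds around H6 and O7. Its transition state shows 1.51 Å for C5-H6 and 1.66 Å for C6-O7 and 1.42 Å for C6-H6 at the transition state of path 1. Bond orders are Wiberg bond orders in the IAO basis, at B3LYP-D3(BJ)/def2-SVP. C6-H6 and C6-O7 are about equally far along at the transition state of path 1.

On path 2 all three bonds that form or break join carbon to oxygen. Its transition state has 1.63 Å for C6-O3 and 1.91 Å for C5-O1 and 1.84 Å for C5-O3 at the transition state of path 2. Of the two new bonds, at the transition state of path 2, C5-O1 is less advanced than C6-O3. As for C5-O3, at the transition state of path 2, C5-O3 is further along than C5-O1, and at the transition state of path 2, C5-O3 and C6-O3 are about equally far along.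

With both saddle points in view, the two barriers can be set against each other: the barrier in electronic energy above the minimum at the reactant end of the path at ωB97M-V/def2-TZVP//B3LYP-D3(BJ)/def2-SVP in the gas phase of path 2 lies 13.8 kcal/mol below that of path 1. Path 2 is favoured over path 1, of the paths computed.

What sets the two transition states apart? Where does each one sit on its path? The transition state is central in both paths. How much of the bond change is done at the top? The mean share of their change in bond order that the three forming and breaking bonds have made at the transition state of path 1, 49%, and that at the transition state of path 2, 49%, are about the same. As for how evenly the bonds move, the synchronicity at the transition state of path 2, 0.83, is smaller than that at the transition state of path 1, 0.91.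

Then the far ends of the two paths, the five-membered ring and the three-membered ring. The reaction energy in electronic energy between the minima at the two ends of the path at ωB97M-V/def2-TZVP//B3LYP-D3(BJ)/def2-SVP in the gas phase on path 2, 25.6 kcal/mol, is higher than that on path 1, -0.9 kcal/mol.

The method behind the geometries has its own numbers as a check. For the first route it comes to a barrier on path 1 of 80.7 kcal/mol in electronic energy above the minimum at the reactant end of the path at B3LYP-D3(BJ)/def2-SVP in the gas phase. For the second route it comes to a barrier on path 2 of 65.6 kcal/mol in electronic energy above the minimum at the reactant end of the path at B3LYP-D3(BJ)/def2-SVP in the gas phase.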